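Which bonds have to be made and broken between the labelled atoms in `C[C:7]#[N+:4][CH2-:5].C[CH:2]=[O:3]>>C[C:7]1=[N:4][CH2:5][O:3][C@H:2]1C`?

As drawn, from left to right, this step is a 1,3-dipolar cycloaddition of a nitrile ylide to a carbonyl group.

C7-C2 and C5-O3 are the new bonds. C2-O3 drops to a single bond, the carbon-nitrogen triple bond of the ylide appears as a double bond in the product, and no drawn bond breaks. On the left stand two molecules. The ylide `[CH2-:5][N+:4]#[C:7]C` is a chain of C7, N4 and C5: C7 carries a methyl group, N4 a formal positive charge, and C5 two hydrogens and a formal negative charge. The carbonyl partner `C[CH:2]=[O:3]` is an aldehyde: C2 carries one methyl group and one hydrogen, and O3 is its oxygen. On the right stands one molecule, `C[C:7]1=[N:4][CH2:5][O:3][C@H:2]1C`, a five-membered ring of C7, N4, C5, O3 and C2 with no formal charges. C2 is drawn there as a stereocentre with one configuration.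

By reaction energy is meant the difference between the separate, relaxed molecules of the two sides; both levels are run on one set of geometries, from B3LYP-D3(BJ)/def2-SVP; all energies are electronic energies in the gas phase.

The reaction energy of this step is -56.6 kcal/mol at B3LYP-D3(BJ)/def2-SVP, -52.5 kcal/mol at B3LYP-D3(BJ)/def2-TZVP; the shift is +4.1 kcal/mol.

Over 51 counted steps of this class, the same change of level shifts the reaction energy by +4.8 kcal/mol in the median, by +3.8 kcal/mol to +7.0 kcal/mol in eight of ten; this step is among those counted and lies inside that span.

On a further step of the class, its reaction energy at B3LYP-D3(BJ)/def2-SVP plus 4.8 kcal/mol stands for the one at B3LYP-D3(BJ)/def2-TZVP; 2.2 kcal/mol is the margin, as far as that span reaches from the median; the margin is on the shift between the two levels alone, not on how accurate either level is.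

This step by the rule: -56.6 kcal/mol plus 4.8 kcal/mol comes to -51.8 kcal/mol, against -52.5 kcal/mol at B3LYP-D3(BJ)/def2-TZVP, 0.7 kcal/mol away, inside the margin. B3LYP-D3(BJ)/def2-TZVP puts this step's reaction energy too high: on the same geometries ωB97M-V/def2-TZVP gives -63.1 kcal/mol.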